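The reactant `[H]/N=[C:9](\[NH:1]N)[NH:5][C:6](=C)C` is built around C9, which carries three nitrogens: an imine nitrogen with its hydrogen, N5 and N1. N5 bears one hydrogen and is joined to C6, the inner carbon of an isopropenyl group, so C6 holds a methylene end through a double bond and also a methyl group. N1 also bears one hydrogen, and its other neighbour is a terminal amino group. N1 and N5 both sit on C9, so these two nitrogens are linked through that carbon alone. The reaction as drawn is `[H]/N=[C:9](/[NH:5][C:6](=C)C)[NH:1]N>>C=[C:6](C)[NH:1]N.N=[C:9]=[NH:5]`. The isopropenyl group moves from N5 to N1, giving `C=[C:6](C)[NH:1]N`, and the unit around C9 leaves as `N=[C:9]=[NH:5]`. The methylene end and the methyl group stay on C6 on both sides of the reaction, the amino group stays on N1, and the imine nitrogen stays on C9. Comparing the two sides, N1-C6 forms, N5-C6 breaks, N1-C9 breaks, and N5-C9 rises to a double bond. One bond thus forms and two break, and C9 ends with double bonds to both of its remaining nitrogens.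

Three questions stand open. Where along the path does the transition state lie? How high is it? Do N1-C6 and N1-C9 change together, or one after the other?

In what comes, bond orders are Wiberg bond orders in the IAO basis. Throughout, energies are given in electronic energy at B3LYP-D3(BJ)/def2-SVP in the gas phase, unless something else is named, and a barrier is counted from the minimum at the reactant end of the path. The atoms to look at are N1 and C6, which the new bond joins, with N5-C6 and N1-C9 beside them. In the calculation, 1% into the stretch of the path in which the bonds change, the electronic energy at B3LYP-D3(BJ)/def2-SVP in the gas phase stands at 11.2 kcal/mol above the minimum at the reactant end of the path; N1-C6 is 2.68 Å long (bond order 0.01), N5-C6 is 1.44 Å long (0.99), N1-C9 is 1.42 Å long (1.02).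

Attention now moves to C6, the atom that changes partner from N5 to N1, and to the transition state, where N1, C9, N5 and C6 form a ring of four atoms. The transition state comes at 62% of the stretch of the path in which the bonds change, and judged by how far the bond changes have come, the transition state is central.

How high does this saddle point stand? The climb comes out as a 70.9 kcal/mol barrier in electronic energy above the minimum at the reactant end of the path at B3LYP-D3(BJ)/def2-SVP in the gas phase, alongside a 68.8 kcal/mol barrier in electronic energy above the minimum at the reactant end of the path at ωB97M-V/def2-TZVP//B3LYP-D3(BJ)/def2-SVP in the gas phase.

Now the order of events at N1, where one bond is made and another is lost. Along the path N1-C9 lags behind N1-C6, and along the path the bonds change in one stage. Placed on the stretch itself, N1-C6 reaches half of its change at 59% of the stretch of the path in which the bonds change, and N1-C9 reaches half of its change at 82% of that stretch.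

The atoms to look at next are C6, with its bonds to N1 and N5, and C9, with its bond to N1. At this saddle point, 62% into the stretch of the path in which the bonds change, the electronic energy at B3LYP-D3(BJ)/def2-SVP in the gas phase stands at 70.9 kcal/mol above the minimum at the reactant end of the path; N1-C6 is 1.67 Å long (bond order 0.66), N5-C6 is 1.77 Å long (0.56), N1-C9 is 1.52 Å long (0.81). The point at 62% of that stretch is not the path's end: its energy stands 53.5 kcal/mol above the minimum at the product end of the path. The step has a reaction energy in electronic energy between the minima at the two ends of the path at B3LYP-D3(BJ)/def2-SVP in the gas phase that comes to 17.4 kcal/mol.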